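`[CH2:2]=[N+:7]=[N-:8].C[C:6](C)=[N:3]C(F)(F)F`

The single change between the two structures is the group on C2 of the diazo partner: hydrogen in one member, methoxycarbonyl in the other. The hydrogen member is drawn as `[CH2:2]=[N+:7]=[N-:8].C[C:6](C)=[N:3]C(F)(F)F>>C[C:6]1(C)[CH2:2][N:7]=[N:8][N:3]1C(F)(F)F`, and the methoxycarbonyl member as `COC(=O)[CH:2]=[N+:7]=[N-:8].C[C:6](C)=[N:3]C(F)(F)F>>COC(=O)[C@@H:2]1[N:7]=[N:8][N:3](C(F)(F)F)[C:6]1(C)C`. The second partner is identical in both reactions: C6 carries two methyl groups and is double-bonded to N3, and N3 carries a trifluoromethyl group.

The drawings show what has to happen. C2 is bonded to N7 and N7 to N8, a chain of three atoms whose two ends each acquire a new partner. C2-C6 forms at one end of the chain and N8-N3 forms at the other. C2-N7 drops to a single bond, as does C6-N3, and the product is a five-membered ring. The varied group therefore sits directly on an atom that gains a bond, while N8-N3 lies at the opposite end of the chain from it.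

Three questions are open. What does the group do to the barrier? At which of the two new bonds do the transition states differ, the one at the substituted carbon or the one at the other end of the chain? And where does each step end?

What follows is electronic energy at ωB97M-V/def2-TZVP on geometries from B3LYP-D3(BJ)/def2-SVP in the gas phase wherever nothing else is named, with each barrier counted from the separated molecules. In the calculation, from the hydrogen member to the methoxycarbonyl member the barrier in electronic energy above the separated molecules at ωB97M-V/def2-TZVP//B3LYP-D3(BJ)/def2-SVP in the gas phase goes up by 6.3 kcal/mol, from 14.2 kcal/mol to 20.5 kcal/mol.

Now the transition states. In each member the reacting atoms form a ring of five atoms, and the transition state of the methoxycarbonyl member is s-trans. Bond orders are Wiberg bond orders in the IAO basis, at B3LYP-D3(BJ)/def2-SVP. The group stands on C2, and C2-C6 is the bond to examine at the outset. The two members are about the same in the C2-C6 distance and the share of its change in bond order that C2-C6 has made, all at the transition state.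

Next comes N8-N3, at the other end of the chain. The optimised structures give the distance: N8-N3 at the transition state of the methoxycarbonyl member, 2.16 Å, is shorter than that bond at the transition state of the hydrogen member, 2.40 Å. For the bond order of the same bond, the share of its change in bond order that N8-N3 has made at the transition state of the hydrogen member, 20%, is smaller than that at the transition state of the methoxycarbonyl member, 29%. Which of the two new bonds has come further within each member? C2-C6 is further along than N8-N3 at the transition state of the hydrogen member, and at the transition state of the methoxycarbonyl member, N8-N3 is less advanced than C2-C6.

Both steps end in the five-membered ring drawn above. For these end points, the reaction energy in electronic energy between the separate, relaxed molecules of the two sides at ωB97M-V/def2-TZVP//B3LYP-D3(BJ)/def2-SVP in the gas phase for the hydrogen member, -23.3 kcal/mol, is lower than that for the methoxycarbonyl member, -15.8 kcal/mol.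

A second pair of barriers stands beside the first, and the barrier in electronic energy above the separated molecules at B3LYP-D3(BJ)/def2-SVP in the gas phase for the methoxycarbonyl member, 17.4 kcal/mol, is higher than that for the hydrogen member, 12.3 kcal/mol.

Does the N8-N3 distance at the transition state go along with the barrier here?

In this pair the lower barrier in electronic energy above the separated molecules at ωB97M-V/def2-TZVP//B3LYP-D3(BJ)/def2-SVP in the gas phase goes with the longer N8-N3 distance at the transition state.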